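I start with what is drawn: `C[C:3](C(F)F)=[CH2:5].N#Cc1cccc([C:7](=[O:4])[O:2][OH:1])c1>>C[C@@:3]1(C(F)F)[CH2:5][O:1]1.N#Cc1cccc([C:7]([OH:4])=[O:2])c1`. C3 carries a methyl group and a difluoromethyl group. C5 is a plain methylene end, double-bonded to C3. On the other partner, O1 holds H1 and is bonded to O2. O2 is bonded to C7, and C7 also has O4 and a benzene ring with a cyano group.

The step drawn here, read from left to right, is an epoxidation of an alkene by a peracid (the Prilezhaev reaction).

I commit to the bond changes. C5-O1 forms. C3-O1 forms. O1-O2 breaks. O1-H1 breaks and H1-O4 forms. O2-C7 rises to a double bond. C7-O4 drops to a single bond. C5-C3 drops to a single bond. The drawn product has a three-membered ring.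

Now the forecast made from these structures alone. The forecaster reasoned that the alkene would attack the weak O1-O2 bond. It reasoned that the methyl group on C3 would help. It thought the difluoromethyl group would largely cancel that help. The forecaster argued that the cyano group would make O1 more electrophilic and weaken O1-O2. It assumed that a complex of the partners would earn no credit in the count. For the energy of the whole step, the forecaster reasoned that a weak O1-O2 bond and a carbon-carbon pi bond would be traded for two strong carbon-oxygen bonds. It expected the three-membered ring to take some of that back. It expected the step to stay exothermic.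

I need a number now. Unless the sentence names something else, read every energy as electronic energy at ωB97M-V/def2-TZVP on geometries from B3LYP-D3(BJ)/def2-SVP in the gas phase and every barrier as measured from the separated molecules. The calculation gives a barrier of 23.0 kcal/mol above the separated molecules, in electronic energy at ωB97M-V/def2-TZVP//B3LYP-D3(BJ)/def2-SVP in the gas phase. The blind forecast of 15.0 kcal/mol for the barrier in electronic energy above the separated molecules at ωB97M-V/def2-TZVP//B3LYP-D3(BJ)/def2-SVP in the gas phase lies 8.0 kcal/mol under the calculated value.

Where does my count start? So far at the separated molecules. The two partners also form a complex. That gives the same saddle point a barrier of 28.4 kcal/mol above the complex of the two partners, in electronic energy at ωB97M-V/def2-TZVP//B3LYP-D3(BJ)/def2-SVP in the gas phase. How far apart do the two zeros lie? Counted from the complex of the two partners the barrier in electronic energy at B3LYP-D3(BJ)/def2-SVP in the gas phase is 8.3 kcal/mol higher than counted from the separated molecules. The depth of the complex is no sharp number here: in a double-zeta basis close partners borrow each other's basis functions, and that lowers both the complex and the transition state by a few kcal/mol against the separated molecules.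

Now I keep the structures and change the level. Level after level on the same structures (the saddle point and the minima on both sides, from B3LYP-D3(BJ)/def2-SVP), the barrier in electronic energy above the separated molecules in the gas phase reads 12.0 kcal/mol at B3LYP-D3(BJ)/def2-SVP, 14.1 kcal/mol at B3LYP-D3(BJ)/def2-TZVP, 15.3 kcal/mol at PBE0-D3(BJ)/def2-SVP, 23.2 kcal/mol at ωB97X-D/def2-TZVP and 23.0 kcal/mol at ωB97M-V/def2-TZVP. I take the shifts one at a time. To begin, from B3LYP-D3(BJ)/def2-SVP to B3LYP-D3(BJ)/def2-TZVP//B3LYP-D3(BJ)/def2-SVP the barrier, counted from the separated molecules, rises by 2.1 kcal/mol; both barriers are in electronic energy in the gas phase. Then, from B3LYP-D3(BJ)/def2-SVP to PBE0-D3(BJ)/def2-SVP//B3LYP-D3(BJ)/def2-SVP the barrier, counted from the separated molecules, rises by 3.3 kcal/mol; both barriers are in electronic energy in the gas phase. Last, from B3LYP-D3(BJ)/def2-SVP to ωB97X-D/def2-TZVP//B3LYP-D3(BJ)/def2-SVP the barrier, counted from the separated molecules, rises by 11.2 kcal/mol; both barriers are in electronic energy in the gas phase.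

Now to where the step leads. The path shows a -54.7 kcal/mol reaction energy between the minima at the two ends of the path, in electronic energy at ωB97M-V/def2-TZVP//B3LYP-D3(BJ)/def2-SVP in the gas phase. It also shows a -54.4 kcal/mol reaction energy between the minima at the two ends of the path, in electronic energy at B3LYP-D3(BJ)/def2-SVP in the gas phase. The calculation has a -51.8 kcal/mol reaction energy between the separate, relaxed molecules of the two sides, in electronic energy at ωB97M-V/def2-TZVP//B3LYP-D3(BJ)/def2-SVP in the gas phase. The blind forecast of -54.0 kcal/mol for the reaction energy in electronic energy between the separate, relaxed molecules of the two sides at ωB97M-V/def2-TZVP//B3LYP-D3(BJ)/def2-SVP in the gas phase lies 2.2 kcal/mol under the calculated value.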